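`CC(C)/[CH:3]=[S+:7]/[O-:1].FC(F)(F)C(F)(F)[CH:2]=[CH2:6]`

Two bonds have to be made, C3-C6 and O1-C2, and none has to be broken outright in `CC(C)/[CH:3]=[S+:7]/[O-:1].FC(F)(F)C(F)(F)[CH:2]=[CH2:6]>>CC(C)[C@H:3]1[S:7][O:1][C@@H:2](C(F)(F)C(F)(F)F)[CH2:6]1`. C3-S7 drops to a single bond. C6-C2 drops to a single bond as well. S7-O1 is drawn single on both sides of the arrow. On the left, C3 carries an isopropyl group and a hydrogen and is double-bonded to S7; S7 bears a formal positive charge, and O1, bonded to S7, bears a formal negative charge. In the alkene, C2 carries the pentafluoroethyl group and C6 is the methylene end. The product is a five-membered ring of three carbons, one sulfur and one oxygen. Read around that ring, the sequence is C3, S7, O1, C2, C6 and back to C3, with the isopropyl group on C3 and the pentafluoroethyl group on C2.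

The step drawn here, read from left to right, is a 1,3-dipolar cycloaddition of a sulfine (a thiocarbonyl oxide) to an alkene.

In the calculation the reacting atoms form a ring of five atoms at the transition state, and that transition state is endo. Three matters stay open: where the highest point of the path lies, how high it is, and in what manner the bonds change. Two conventions are needed from here on. Barriers are counted from the complex of the two partners; unless something else is named they are given in electronic energy, in the gas phase, at B3LYP-D3(BJ)/def2-SVP. Further, by bond order is meant the Wiberg bond order in the IAO basis, by charge the IAO charge.

The atoms to watch along the path are C3 and C6 on one side, O1 and C2 on the other. At 1% of the stretch of the path in which the bonds change the electronic energy at B3LYP-D3(BJ)/def2-SVP in the gas phase is 9.4 kcal/mol above the complex of the two partners, with C3-C6 at 2.75 Å (bond order 0.06), O1-C2 at 2.64 Å (0.05).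

Where does the transition state lie? The transition state lies at 49% of the stretch of the path in which the bonds change, and judged by how far the bond changes have come, the transition state is early. How high is that saddle point? The climb comes out as a 17.4 kcal/mol barrier in electronic energy above the complex of the two partners at B3LYP-D3(BJ)/def2-SVP in the gas phase. From the same geometry, the calculation gives a 25.8 kcal/mol barrier in electronic energy above the complex of the two partners at ωB97M-V/def2-TZVP//B3LYP-D3(BJ)/def2-SVP in the gas phase.

In how many stages do the bonds change? Along the path the bonds change in one stage.

The next place to look is again at C3-C6 and O1-C2. At 75% of the stretch of the path in which the bonds change the electronic energy at B3LYP-D3(BJ)/def2-SVP in the gas phase is 5.3 kcal/mol above the complex of the two partners, with C3-C6 at 1.86 Å (bond order 0.80), O1-C2 at 1.90 Å (0.65). At 75% of that stretch the path is not yet at its end: the energy there lies 41.0 kcal/mol above the minimum at the product end of the path. The step has a reaction energy in electronic energy between the minima at the two ends of the path at B3LYP-D3(BJ)/def2-SVP in the gas phase that comes to -35.7 kcal/mol. A basis as small as def2-SVP describes oxidised sulfur poorly. On the same geometries the more reliable ωB97M-V/def2-TZVP gives this step a reaction energy of -29.0 kcal/mol.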